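`C[Si:1](C)(C)[O:7]/[CH:5]=[CH:6]\[C:4](c1ncco1)=[O:9]`

Which bonds does this step have to make and break? O9-Si1 has to be made and O7-Si1 has to be broken, and you can read both off the reaction as drawn: `C[Si:1](C)(C)[O:7]/[CH:5]=[CH:6]\[C:4](c1ncco1)=[O:9]>>C[Si:1](C)(C)[O:9]/[C:4](c1ncco1)=[CH:6]\[CH:5]=[O:7]`. As drawn, from left to right, this step is a 1,5-shift of a silyl group between the two oxygens of a silyl enol ether of a 1,3-dicarbonyl compound.

Now take the reactant, `C[Si:1](C)(C)[O:7]/[CH:5]=[CH:6]\[C:4](=[O:9])c1ncco1`, atom by atom. Si1 carries three methyl groups, and its fourth bond goes to O7. O7 is bonded to C5, a carbon that bears one hydrogen and a double bond to C6. C6 also bears one hydrogen, and its other neighbour is C4. C4 is a ketone carbon: it has its double bond to O9, and its remaining bond goes to an oxazole. That substituent is a five-membered ring of three carbons, one nitrogen and one oxygen, joined to the chain through the ring carbon between the nitrogen and the oxygen. How is the double bond drawn? O7 and C4 stand on the same side of C6-C5. Count along the chain from O7 to O9 and you pass through C5, C6 and C4: three carbons between the two oxygens.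

What else has to change? Four bonds of that chain change their order. O9-C4 drops to a single bond, and C4-C6 rises to a double bond. C6-C5 drops to a single bond, and C5-O7 rises to a double bond. The oxazole and the three methyl groups take part in none of these changes.

What is new in the product, `C[Si:1](C)(C)[O:9]/[C:4](=[CH:6]\[CH:5]=[O:7])c1ncco1`? Si1 now sits on O9. C4 bears O9, the oxazole and the double bond to C6, and C5 is an aldehyde carbon with its hydrogen and its double bond to O7. As drawn, O9 and C5 stand on the same side of C4-C6.

Barriers from the reactant at its lowest located minimum, in electronic energy, in the gas phase, on geometries optimised at B3LYP-D3(BJ)/def2-SVP. This step's barrier reads 12.7 kcal/mol at B3LYP/def2-SVP and 12.0 kcal/mol at B3LYP-D3(BJ)/def2-SVP, a move by -0.7 kcal/mol. For that change the class's median is -0.3 kcal/mol over 49 steps computed alike; eight of ten lie between -0.8 kcal/mol and +0.5 kcal/mol; this step lies inside that span. A small median move, -0.3 kcal/mol: on a next step of this class computed alike allow for 0.8 kcal/mol around the barrier at B3LYP/def2-SVP with the median added: so near the sum came to the barrier at B3LYP-D3(BJ)/def2-SVP in eight of ten or more of these steps. On this step itself 12.7 kcal/mol with the median added gives 12.4 kcal/mol, 0.4 kcal/mol from the 12.0 kcal/mol at B3LYP-D3(BJ)/def2-SVP: within that allowance.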